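Notes to self, starting from what sits on the reacting atoms in `[CH:9]#[N+:8][CH2-:7].C1COC(C[C:4]#[CH:1])O1>>C1COC(C[C:4]2=[CH:1][CH2:7][N:8]=[CH:9]2)O1`.

The step drawn here, read from left to right, is a 1,3-dipolar cycloaddition of a nitrile ylide to an alkyne.

The left side holds two molecules. The nitrile ylide `[CH:9]#[N+:8][CH2-:7]` is a chain of three heavy atoms: C9 carries one hydrogen and belongs to the carbon-nitrogen triple bond, N8 in the middle bears the formal plus charge, and C7 is a methylene end with the formal minus charge. The alkyne `[CH:1]#[C:4]CC1OCCO1` has a terminal carbon, C1, with one hydrogen. Its other alkyne carbon, C4, carries a methylene group, and that group leads on to the ring carbon between the two oxygens of a five-membered ring. The right side is one molecule, `[CH:9]1=[N:8][CH2:7][CH:1]=[C:4]1CC1OCCO1`, with a new five-membered ring made of C4, C1, C7, N8 and C9. This ring holds one nitrogen and two double bonds, and the product has no formal charges. Two bonds are new: C9-C4 forms between the hydrogen-bearing end of the ylide and the substituted alkyne carbon, and C7-C1 forms between the methylene end and the terminal alkyne carbon. No bond is gone outright. C4-C1 is drawn triple on the left and double on the right, and the carbon-nitrogen triple bond of the ylide appears as a double bond in the ring.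

The geometries come from B3LYP-D3(BJ)/def2-SVP and stay the same at both levels; each reaction energy is taken between the separate, relaxed molecules of the two sides; the energies are electronic, in the gas phase.

For this step the calculation gives a reaction energy of -92.6 kcal/mol at B3LYP-D3(BJ)/def2-SVP and of -95.2 kcal/mol at ωB97M-V/def2-TZVP; that is a shift of -2.6 kcal/mol.

Among the 296 steps counted for this class, the shift has its median at -2.9 kcal/mol; -4.5 kcal/mol to -2.2 kcal/mol holds eight of ten; this step, one of those counted, lies inside that span.

On a further step of the class, take 2.9 kcal/mol off the value at B3LYP-D3(BJ)/def2-SVP, and the result estimates that step's reaction energy at ωB97M-V/def2-TZVP; 1.6 kcal/mol is the margin, that span's farthest reach from its median; that margin is on the change of level alone.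

Applied to this step, the rule turns -92.6 kcal/mol into -95.5 kcal/mol (less 2.9 kcal/mol); the value computed at ωB97M-V/def2-TZVP is -95.2 kcal/mol; the two values lie 0.3 kcal/mol apart, inside the margin.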